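Let us put the two reactants on the board, `C[C:5](C)=[CH2:8]` and `[H]/[N:1]=[C:7](\C)O`, and read what sits on the reacting atoms. In the alkene, C5 carries two methyl groups and C8 is a plain methylene end. In the second reactant, C7 carries a methyl group and a hydroxyl group and is doubly bonded to N1, which bears one hydrogen. The product is `C[C:5]1(C)[NH:1][C:7](C)(O)[CH2:8]1`, a ring of four atoms with one nitrogen in it.

Which bonds have to change? C7-C8 forms and N1-C5 forms. C5-C8 drops to a single bond, and C7-N1 drops to a single bond. The four reacting atoms are the four ring atoms, so at the saddle point they make a ring of four as well.

What would one expect from the drawings alone? A forecaster who saw only the structures reasoned that two double bonds could not overlap well at both ends of such a four-centre closure at once. It reasoned that one new bond should therefore be more advanced than the other at the transition state. The forecaster argued that C7 would be the electrophilic end of the carbon-nitrogen double bond, with the hydroxyl oxygen expected to stabilise developing charge. It reasoned that attack of the methylene carbon C8 on C7 would put positive character on C5, where the two methyl groups should support it. The forecaster thought that nitrogen attacking the tertiary carbon would be the poorer alternative on electronic grounds. It expected C7-C8 to be the more advanced bond and the tighter contact, and it expected N1-C5 to be the longer one. For the barrier, the forecaster reasoned that the poor overlap, the small ring and the unactivated alkene should make the climb a costly one.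

Now the picture at the saddle point. The calculation gives C7-C8 at 2.02 Å and N1-C5 at 2.13 Å at the transition state. On the carbon-carbon contact: the forecast of 2.05 Å for C7-C8 came out 0.03 Å too long, which counts as a hit. On the nitrogen-carbon contact: the forecast of 2.35 Å for N1-C5 came out 0.22 Å too long.

Distances are one thing; we also want to ask how much bonding is there. A word on terms: by bond order is meant the Wiberg bond order in the IAO basis, by charge the IAO charge, at B3LYP-D3(BJ)/def2-SVP on the data set's geometries. For the two new bonds, the bond order of C7-C8 at the transition state, 0.41, is larger than that of N1-C5, 0.28. On how far each has come: C7-C8 stands at 42% of its change in bond order at the transition state, and N1-C5 stands at 29% of its change in bond order. On the two changing bonds: the blind forecast that C7-C8 would be further along than N1-C5 at the transition state has the numbers leaning in its favour: they put C7-C8 ahead, though not by enough on every measure for a firm call. The two former double bonds show a C5-C8 bond order of 1.21 at the transition state and a C7-N1 bond order of 1.19. Does the saddle point look like the reactants or like the product? This is an early transition state.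

Where does the charge sit on the four ring atoms? On the alkene carbons the calculation gives a charge of -0.46 e on C8 at the transition state and a charge of 0.26 e on C5. On the other pair it gives a charge of -0.70 e on N1 and a charge of 0.45 e on C7.

Only now do we ask how high the barrier is, and for that we fix our convention: barriers are counted from the separate reactants, each as the data set optimised it on its own; unless something else is named they are given in electronic energy, in the gas phase, at B3LYP-D3/TZVP. The saddle point and the energies, at B3LYP-D3/TZVP, come from the RGD1 data set, which assigned the saddle point to this reaction with a trained classifier and reports no path followed from it at a DFT level; ours, on the data set's geometries, are the bond orders and charges, at B3LYP-D3(BJ)/def2-SVP. The calculation gives a barrier in electronic energy at B3LYP-D3/TZVP in the gas phase (above the separate reactants, each as the data set optimised it on its own) that comes to 62.5 kcal/mol. On that height: the blind forecast of 41.0 kcal/mol for the barrier in electronic energy at B3LYP-D3/TZVP in the gas phase (above the separate reactants, each as the data set optimised it on its own) came out 21.5 kcal/mol too low. How do the two sides compare? The calculation gives a reaction energy of 0.3 kcal/mol in electronic energy at B3LYP-D3/TZVP in the gas phase (between the molecules of the two sides, each as the data set optimised it on its own). For the way back, opening the ring again, it gives a reverse barrier in electronic energy at B3LYP-D3/TZVP in the gas phase (above the product as the data set optimised it on its own) that comes to 62.2 kcal/mol.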